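How high is the barrier of the step drawn here, and how far does that number differ from level to level on one set of structures?

The step as drawn is `CCCc1cn[c:6]([N:9]=[N+:2]=[N-:3])[n:1]c1>>CCCc1cn[c:6]2[n:9][n:2][n:3][n:1]2c1`. On the left, C6 is a carbon of a six-membered ring, with a ring nitrogen on each side of it, and it carries the azide group through N9. From N9 the chain runs to N2 and ends at the terminal nitrogen N3. N1, one of the two ring nitrogens, is bonded directly to C6. The propyl group stands on the ring carbon opposite C6 and is bonded to none of these atoms. On the right, N1-N3 is a new bond, and C6, N9, N2, N3 and N1 make up a five-membered ring fused to the six-membered ring.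

The step drawn here, read from left to right, is an azide-tetrazole ring closure.

The saddle point and the minima on both sides were optimised at B3LYP-D3(BJ)/def2-SVP in gas phase, and every other level named here is a single point on those structures. How high is the saddle point above the reactant, what separates reactant and product, and how far from these values do the other levels lie? Energies are given in electronic energy at B3LYP-D3(BJ)/def2-SVP in the gas phase and a barrier is counted from the reactant at its lowest located minimum, unless something else is named.

The optimisation itself arrives at a barrier of 24.7 kcal/mol at B3LYP-D3(BJ)/def2-SVP in the gas phase, in electronic energy, above the reactant at its lowest located minimum. For the two ends of the step, the calculation has a reaction energy of 5.3 kcal/mol at B3LYP-D3(BJ)/def2-SVP in the gas phase, in electronic energy, between the reactant and the product, each at its lowest located minimum.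

The levels whose names begin alike come together, one basis set after another. First comes B3LYP/6-31G(d). The climb comes out as a barrier of 22.4 kcal/mol at B3LYP/6-31G(d)//B3LYP-D3(BJ)/def2-SVP in the gas phase, in electronic energy, above the reactant at its lowest located minimum. The two ends are separated by a reaction energy of 2.9 kcal/mol at B3LYP/6-31G(d)//B3LYP-D3(BJ)/def2-SVP in the gas phase, in electronic energy, between the reactant and the product, each at its lowest located minimum. In electronic energy in the gas phase, the change from B3LYP-D3(BJ)/def2-SVP to B3LYP/6-31G(d)//B3LYP-D3(BJ)/def2-SVP lowers the barrier, counted from the reactant at its lowest located minimum, by 2.3 kcal/mol.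

Next comes B3LYP-D3(BJ)/def2-TZVP. This single point yields a barrier of 24.5 kcal/mol at B3LYP-D3(BJ)/def2-TZVP//B3LYP-D3(BJ)/def2-SVP in the gas phase, in electronic energy, above the reactant at its lowest located minimum. For the two ends it yields a reaction energy of 5.3 kcal/mol at B3LYP-D3(BJ)/def2-TZVP//B3LYP-D3(BJ)/def2-SVP in the gas phase, in electronic energy, between the reactant and the product, each at its lowest located minimum. In electronic energy in the gas phase, the change from B3LYP-D3(BJ)/def2-SVP to B3LYP-D3(BJ)/def2-TZVP//B3LYP-D3(BJ)/def2-SVP moves the barrier, counted from the reactant at its lowest located minimum, by 0.2 kcal/mol: the two values count as about the same.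

A different functional enters with PBE0-D3(BJ)/def2-SVP. The saddle point now carries a barrier of 24.9 kcal/mol at PBE0-D3(BJ)/def2-SVP//B3LYP-D3(BJ)/def2-SVP in the gas phase, in electronic energy, above the reactant at its lowest located minimum. The two ends stand apart by a reaction energy of 1.1 kcal/mol at PBE0-D3(BJ)/def2-SVP//B3LYP-D3(BJ)/def2-SVP in the gas phase, in electronic energy, between the reactant and the product, each at its lowest located minimum. In electronic energy in the gas phase, the change from B3LYP-D3(BJ)/def2-SVP to PBE0-D3(BJ)/def2-SVP//B3LYP-D3(BJ)/def2-SVP moves the barrier, counted from the reactant at its lowest located minimum, by 0.2 kcal/mol: the two values count as about the same.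

Two levels remain, ωB97X-D/def2-SVP and ωB97X-D/6-311+G(d,p). The former assigns the step a barrier of 26.0 kcal/mol at ωB97X-D/def2-SVP//B3LYP-D3(BJ)/def2-SVP in the gas phase, in electronic energy, above the reactant at its lowest located minimum. Its value for the two ends is a reaction energy of 1.6 kcal/mol at ωB97X-D/def2-SVP//B3LYP-D3(BJ)/def2-SVP in the gas phase, in electronic energy, between the reactant and the product, each at its lowest located minimum. In electronic energy in the gas phase, the change from B3LYP-D3(BJ)/def2-SVP to ωB97X-D/def2-SVP//B3LYP-D3(BJ)/def2-SVP raises the barrier, counted from the reactant at its lowest located minimum, by 1.3 kcal/mol.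

The latter assigns the step a barrier of 25.0 kcal/mol at ωB97X-D/6-311+G(d,p)//B3LYP-D3(BJ)/def2-SVP in the gas phase, in electronic energy, above the reactant at its lowest located minimum. Its value for the two ends is a reaction energy of 1.1 kcal/mol at ωB97X-D/6-311+G(d,p)//B3LYP-D3(BJ)/def2-SVP in the gas phase, in electronic energy, between the reactant and the product, each at its lowest located minimum. In electronic energy in the gas phase, the change from B3LYP-D3(BJ)/def2-SVP to ωB97X-D/6-311+G(d,p)//B3LYP-D3(BJ)/def2-SVP moves the barrier, counted from the reactant at its lowest located minimum, by 0.3 kcal/mol: the two values count as about the same.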